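The ring in which the bonds change has five atoms at the saddle point of this step: `CC[N+:7](=[CH2:6])[O-:5].Fc1cccc([C:9]#[CH:2])c1>>CC[N:7]1[CH2:6][CH:2]=[C:9](c2cccc(F)c2)[O:5]1`. The step drawn here, read from left to right, is a 1,3-dipolar cycloaddition of a nitrone to an alkyne. The five are C6, N7 and O5 of the nitrone and C2 and C9 of the alkyne. On the left, N7 carries the ethyl group and a positive formal charge, O5 carries a negative one, and C6 is the methylene end, doubly bonded to N7. In the alkyne, C2 is the terminal carbon and C9 bears the fluorophenyl ring. Two bonds form: C6-C2 links the methylene end to the terminal carbon, and O5-C9 links the oxygen to the carbon that bears the ring. C6-N7 drops to a single bond. C2-C9, drawn triple in the alkyne, is drawn double in the product. The product holds a five-membered ring in which N7 and O5 are neighbours, and it carries no formal charges.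

The saddle point and the minima on both sides were optimised at B3LYP-D3(BJ)/def2-SVP, and each other level named below is a single point on those structures. Three questions are open. How high is the barrier at the level of the optimisation? What does each of the other two levels give for the same saddle point? How far does each of them stand from the first value? This discussion concerns one saddle point, and it ranks none of the levels.

Energies are given in electronic energy at B3LYP-D3(BJ)/def2-SVP in the gas phase and a barrier is counted from the separated molecules, unless something else is named. The step has a 6.7 kcal/mol barrier at B3LYP-D3(BJ)/def2-SVP in the gas phase, in electronic energy, above the separated molecules. The first single point yields a 5.8 kcal/mol barrier at B3LYP-D3(BJ)/6-31G(d)//B3LYP-D3(BJ)/def2-SVP in the gas phase, in electronic energy, above the separated molecules. The second single point yields a 12.4 kcal/mol barrier at ωB97M-V/def2-TZVP//B3LYP-D3(BJ)/def2-SVP in the gas phase, in electronic energy, above the separated molecules.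

The two ends of the path come next. The optimisation level gives a -50.9 kcal/mol reaction energy at B3LYP-D3(BJ)/def2-SVP in the gas phase, in electronic energy, between the separate, relaxed molecules of the two sides. The first single point gives a -52.8 kcal/mol reaction energy at B3LYP-D3(BJ)/6-31G(d)//B3LYP-D3(BJ)/def2-SVP in the gas phase, in electronic energy, between the separate, relaxed molecules of the two sides. The second gives a -51.0 kcal/mol reaction energy at ωB97M-V/def2-TZVP//B3LYP-D3(BJ)/def2-SVP in the gas phase, in electronic energy, between the separate, relaxed molecules of the two sides.

Back at the saddle point, the remaining question is the distance between the barrier values. For the first single point, in electronic energy in the gas phase, the change from B3LYP-D3(BJ)/def2-SVP to B3LYP-D3(BJ)/6-31G(d)//B3LYP-D3(BJ)/def2-SVP moves the barrier, counted from the separated molecules, by 0.9 kcal/mol: the two values count as about the same. For the second, in electronic energy in the gas phase, the change from B3LYP-D3(BJ)/def2-SVP to ωB97M-V/def2-TZVP//B3LYP-D3(BJ)/def2-SVP raises the barrier, counted from the separated molecules, by 5.7 kcal/mol.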